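`[CoH:5]<-1(<-[C-]#[O+])(<-[C-]#[O+])(<-[CH:1](=[CH2:4]1)[C@@H](C1=CC(c2ccccc2C1=O)=O)O)<-[P:3](c1ccccc1)(c1ccccc1)c1ccccc1`

Begin with the organic partner, a naphthoquinone with a hydroxyl-bearing side chain that ends in a vinyl group, and this vinyl group sits side-on on cobalt through C1 and C4. Now look at the whole step: `[CoH:5]<-1(<-[C-]#[O+])(<-[C-]#[O+])(<-[CH:1](=[CH2:4]1)[C@@H](C1=CC(c2ccccc2C1=O)=O)O)<-[P:3](c1ccccc1)(c1ccccc1)c1ccccc1>>[Co:5]([CH2:4][CH2:1][C@@H](C1=CC(=O)c2c(cccc2)C1=O)O)(<-[C-]#[O+])(<-[C-]#[O+])<-[P:3](c1ccccc1)(c1ccccc1)c1ccccc1`. The change drawn is an insertion of an alkene into a cobalt-hydrogen bond that gives the linear alkyl. What else sits on the metal? The ligands on Co5 at the start include triphenylphosphine and two carbon monoxide ligands. H5 is bonded to Co5 as well, and in the drawn end Co5 holds C4 as an alkyl carbon. The quinone and its fused benzene ring keep their bonds from start to end. The origin of the energies and structures is the neural network potential OrbMol v2; OrbMol v2 aims to copy ωB97M-V/def2-TZVPD, and a small network trained at this level on similar steps corrected energies and geometries alike. Which atoms move? C1-H5 forms, and Co5-H5 and Co5-C1 pass into an agostic contact.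

Now ask what the drawing leaves open. Does the end hold a contact beyond its drawn bonds? At the end H5 and C1 are held by Co5 in an agostic contact that is not drawn. How does the alkene lie on the metal? The alkene starts turned across the bond from Co5 to H5 and has not fully lined up at the transition state. Where does the phosphine stand? On Co5, P3 starts opposite H5, and at the end it stands beside H5. Which spin state applies? All three points were computed as singlets. Which other forms enter? Forms with the ligands rearranged were not computed. And which other sites? No other reactive group of the molecule was examined. Where does the story begin? This is one step of the cycle, from a complex treated as formed.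

Follow the moving hydrogen first. What holds it to the metal along the way? Co5-H5 is 1.46 Å in the first minimum, 1.49 Å in the transition state and 1.77 Å in the second minimum. And the metal's hold on the inner alkene carbon? In the first minimum Co5-C1 is 2.08 Å, at the transition state 2.09 Å, in the second minimum 2.24 Å. When does the new bond take shape? C1-H5 passes from 1.60 Å at the transition state to 1.16 Å in the second minimum. What happens between the alkene carbons? At the transition state C1-C4 comes to 1.41 Å; it is 1.39 Å in the first minimum and 1.50 Å in the second minimum. And the terminal carbon? Co5-C4 runs from 2.05 Å at the saddle to 1.95 Å in the second minimum. What of the phosphine? Co5-P3 runs from 2.23 Å in the first minimum to 2.18 Å in the transition state and to 2.19 Å in the second minimum. Which angles describe the top of the path? The angle C4-Co5-H5 is 86° at the transition state, and at the transition state the angle Co5-H5-C1 comes to 85°.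

And the energies? Gas-phase electronic energy is meant, measured from the first minimum. The path passes through a saddle point 4.9 kcal/mol above the start. A single starting conformer underlies the barrier. The step ends 4.4 kcal/mol below its start. That same saddle point costs 9.3 kcal/mol for the reverse step. One last question: what about the vibrations of the moving hydrogen? The electronic energies hold no zero-point energy, while a hydrogen moves in this step. The calculation did not choose which carbon ends on cobalt; the drawing set it.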